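`C1CC1[N+:3](=[CH2:6])[O-:8].C[C:5]#[C:9]c1cccnc1`

The ring to keep in mind is the one the reacting atoms make at the saddle point: five atoms, running C6, N3, O8, C9, C5 and back to C6. The step as drawn: `C1CC1[N+:3](=[CH2:6])[O-:8].C[C:5]#[C:9]c1cccnc1>>C[C:5]1=[C:9](c2cccnc2)[O:8][N:3](C2CC2)[CH2:6]1`. As drawn, from left to right, this step is a 1,3-dipolar cycloaddition of a nitrone to an alkyne.

Reading the structures: in `[CH2:6]=[N+:3]([O-:8])C1CC1`, N3 carries the cyclopropyl group and the positive charge, O8 carries the negative charge, and C6 is the methylene end, doubly bonded to N3. In `C[C:5]#[C:9]c1cccnc1`, C5 carries the methyl group, C9 carries the pyridine ring, and the two are triply bonded. Two bonds form, C6-C5 and O8-C9. C6-N3 drops to a single bond, and the product `C[C:5]1=[C:9](c2cccnc2)[O:8][N:3](C2CC2)[CH2:6]1` shows a double bond between C5 and C9.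

Open questions for these notes: how high is the saddle point above the two molecules, how much energy does the step release, and how far do those two numbers differ from one level to another?

The level is B3LYP-D3(BJ)/def2-SVP in the gas phase, the energies are given in electronic energy and a barrier is counted from the separated molecules, unless something else is named. This level is also where the saddle point and the minima on both sides were optimised, and every other level below is a single point on those geometries. The saddle point here comes with a 9.3 kcal/mol barrier in electronic energy above the separated molecules at B3LYP-D3(BJ)/def2-SVP in the gas phase. For the whole step, the calculation has a -47.2 kcal/mol reaction energy in electronic energy between the separate, relaxed molecules of the two sides at B3LYP-D3(BJ)/def2-SVP in the gas phase.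

Now keep the functional and swap the basis set: the saddle point carries a 13.6 kcal/mol barrier in electronic energy above the separated molecules at B3LYP-D3(BJ)/def2-TZVP//B3LYP-D3(BJ)/def2-SVP in the gas phase. The whole step comes with a -40.4 kcal/mol reaction energy in electronic energy between the separate, relaxed molecules of the two sides at B3LYP-D3(BJ)/def2-TZVP//B3LYP-D3(BJ)/def2-SVP in the gas phase. In electronic energy in the gas phase, the change from B3LYP-D3(BJ)/def2-SVP to B3LYP-D3(BJ)/def2-TZVP//B3LYP-D3(BJ)/def2-SVP raises the barrier, counted from the separated molecules, by 4.3 kcal/mol.

Next, another functional on that same basis set: the saddle point has an 11.9 kcal/mol barrier in electronic energy above the separated molecules at PBE0-D3(BJ)/def2-TZVP//B3LYP-D3(BJ)/def2-SVP in the gas phase. Its partner for the whole step is a -49.4 kcal/mol reaction energy in electronic energy between the separate, relaxed molecules of the two sides at PBE0-D3(BJ)/def2-TZVP//B3LYP-D3(BJ)/def2-SVP in the gas phase. In electronic energy in the gas phase, the change from B3LYP-D3(BJ)/def2-SVP to PBE0-D3(BJ)/def2-TZVP//B3LYP-D3(BJ)/def2-SVP raises the barrier, counted from the separated molecules, by 2.6 kcal/mol.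

A third functional on that basis set brings a 16.6 kcal/mol barrier in electronic energy above the separated molecules at M06-2X/def2-TZVP//B3LYP-D3(BJ)/def2-SVP in the gas phase. For the whole step, this single point has a -45.4 kcal/mol reaction energy in electronic energy between the separate, relaxed molecules of the two sides at M06-2X/def2-TZVP//B3LYP-D3(BJ)/def2-SVP in the gas phase. In electronic energy in the gas phase, the change from B3LYP-D3(BJ)/def2-SVP to M06-2X/def2-TZVP//B3LYP-D3(BJ)/def2-SVP raises the barrier, counted from the separated molecules, by 7.3 kcal/mol.

Last, this third functional with a different basis set: the saddle point comes with a 14.6 kcal/mol barrier in electronic energy above the separated molecules at M06-2X/6-311+G(d,p)//B3LYP-D3(BJ)/def2-SVP in the gas phase. The whole step has a -47.1 kcal/mol reaction energy in electronic energy between the separate, relaxed molecules of the two sides at M06-2X/6-311+G(d,p)//B3LYP-D3(BJ)/def2-SVP in the gas phase. In electronic energy in the gas phase, the change from B3LYP-D3(BJ)/def2-SVP to M06-2X/6-311+G(d,p)//B3LYP-D3(BJ)/def2-SVP raises the barrier, counted from the separated molecules, by 5.3 kcal/mol.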